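In `[CH:7]#[N+:5][CH2-:6].CS[CH:2]=[CH2:9]>>CS[C@H:2]1[CH:7]=[N:5][CH2:6][CH2:9]1`, which bonds have to be made and broken, and how high is the barrier?

Two bonds have to be made, C7-C2 and C6-C9, and C2-C9 drops to a single bond. As drawn, from left to right, this step is a 1,3-dipolar cycloaddition of a nitrile ylide to an alkene. No bond breaks outright, and neither molecule loses an atom. Take the nitrile ylide. It is an open chain of three heavy atoms, C7, N5 and C6. C7 carries one hydrogen and a triple bond to N5. N5 carries the formal positive charge and has no substituent beyond its two carbon neighbours. C6 is a methylene end with the formal negative charge. Now the alkene. C2 carries one hydrogen and a sulfur atom, and that sulfur carries a methyl group. C9 is a methylene end with two hydrogens. So the sulfur group is the one substituent at the reacting atoms of the alkene, and it stands on C2. Each end of the ylide meets one alkene carbon: C7 meets the sulfur-bearing C2, and C6 meets C9. The product, `CS[C@H:2]1[CH:7]=[N:5][CH2:6][CH2:9]1`, holds a new five-membered ring of C2, C7, N5, C6 and C9, with one nitrogen in it. The triple bond at C7 has become a carbon-nitrogen double bond, and the formal charges are gone. C2 is now a stereocentre, bearing its sulfur group, its hydrogen and two ring bonds.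

Geometries from B3LYP-D3(BJ)/def2-SVP; on them electronic energies in the gas phase, barriers from the separated molecules. The barrier of this step: 7.3 kcal/mol at B3LYP-D3(BJ)/def2-SVP; 8.8 kcal/mol at B3LYP-D3(BJ)/def2-TZVP; the move, +1.5 kcal/mol. Its class, 104 steps computed alike, has a median of +1.8 kcal/mol for that change, with eight of ten from +1.4 kcal/mol to +2.2 kcal/mol: this step lies inside that span. Add the class's median to a barrier at B3LYP-D3(BJ)/def2-SVP: in eight of ten or more of these steps the sum lay within 0.4 kcal/mol of the barrier at B3LYP-D3(BJ)/def2-TZVP; on a next step of the class allow for as much. For this step the sum is 9.1 kcal/mol and the barrier at B3LYP-D3(BJ)/def2-TZVP 8.8 kcal/mol: 0.3 kcal/mol apart, within the allowance; with nothing added the two barriers lie 1.5 kcal/mol apart; this step is itself among the 104 steps counted.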